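Notes to self, starting from what sits at the reacting atoms in the drawing: `Fc1cc(F)cc(-c2cn[c:7]([N:3]=[N+:4]=[N-:2])[n:5]c2)c1>>Fc1cc(F)cc(-c2cn[c:7]3[n:3][n:4][n:2][n:5]3c2)c1`.

As drawn, from left to right, this step is an azide-tetrazole ring closure.

The left molecule is a pyrimidine. C7 is the ring carbon between the two ring nitrogens, N5 and an unlabelled one, and it carries the azide group. That group is a chain of three nitrogens, N3, N4 and N2, with N3 being the atom bonded to C7. A plus charge is drawn on N4 and a minus charge on the terminal N2. N5, the ring nitrogen beside C7, has two bonded neighbours on the left, both ring carbons. The ring carbon opposite C7 bears a phenyl ring with two fluorines, both meta to the link.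

The right molecule has no open chain and no formal charges. A five-membered ring of C7, N3, N4, N2 and N5 is fused to the pyrimidine, and C7 and N5 are the two atoms the rings share. One bond forms, N5-N2, and it closes that ring: the terminal nitrogen of the azide group is joined to the ring nitrogen, which now has three bonded neighbours. No bond is drawn as breaking. C7-N3 is drawn single on the left and N4-N2 double; on the right, both stand in the new ring.

A barrier is counted from the reactant at its lowest located minimum; every barrier here is an electronic energy at B3LYP-D3(BJ)/def2-SVP; the geometries are those optimised in the gas phase, and a solvent model enters by single-point energies on them.

For this step the calculation gives a barrier of 25.2 kcal/mol in the gas phase and of 24.1 kcal/mol in a conductor-like polarizable continuum model of toluene; that makes a shift of -1.1 kcal/mol.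

Among the steps counted for the class, 414 in all, the same change of medium shifts the barrier by -0.6 kcal/mol in the median, and by -0.9 kcal/mol to -0.2 kcal/mol in eight of ten; this step belongs to those counted and lies below that span.

When a further step of the class is taken up, take 0.6 kcal/mol off its barrier in the gas phase to estimate the one in the conductor-like model of toluene, in most cases within 0.4 kcal/mol (so far does the span reach from its median); the margin speaks of the shift alone and leaves open whether the continuum model is right; the margin of this class is larger than half of its median shift (0.4 kcal/mol against 0.6 kcal/mol): in eight of ten counted steps the barrier shifts the same way, by -0.9 kcal/mol at one end and -0.2 kcal/mol at the other.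

For the step at hand, 25.2 kcal/mol less 0.6 kcal/mol gives 24.6 kcal/mol; computed in the conductor-like model of toluene, the barrier is 24.1 kcal/mol; the two lie 0.5 kcal/mol apart, outside the margin; without the 0.6 kcal/mol of the rule the gap is 1.1 kcal/mol.

How often such an estimate holds was counted on some computed cases of the class; for further cases it may hold less often.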